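In `[CH:1]#[N+:7][S-:4].CC[C:8](C1CC1)=[O:5]>>CC[C@:8]1(C2CC2)[S:4][N:7]=[CH:1][O:5]1`, one hydrogen sits on C1 at the end of the three-atom chain `[CH:1]#[N+:7][S-:4]`, whose other end, S4, carries a formal negative charge beside the formal positive charge on N7; in the ketone `CC[C:8](=[O:5])C1CC1`, the carbonyl carbon C8 bears an ethyl group and a cyclopropyl group. The step drawn here, read from left to right, is a 1,3-dipolar cycloaddition of a nitrile sulfide to a carbonyl group. The product `CC[C@@:8]1(C2CC2)[O:5][CH:1]=[N:7][S:4]1` is one molecule built on a five-membered ring that contains one oxygen, one sulfur, one nitrogen and two carbons. Two bonds are new on the product side: C1-O5 forms between the end carbon of the chain and the carbonyl oxygen, and S4-C8 forms between the sulfur and the carbonyl carbon. No drawn bond is gone altogether. O5-C8, a double bond in the ketone, drops to a single bond. C1-N7, a triple bond in the reactant, is a double bond in the product. The formal charges on N7 and S4 have no counterpart on the product side, where every atom is drawn neutral. C8 now carries four different substituents, the ethyl group, the cyclopropyl group, S4 and O5, and the product is drawn with one configuration at this new stereocentre. Throughout this class two molecules become one; for both reaction energies the reactant side's energy is taken off the product side's: a difference between the separate, relaxed molecules of the two sides; energies, geometries and harmonic frequencies alike come from B3LYP-D3(BJ)/def2-SVP, gas phase. The electronic reaction energy of this step, -30.9 kcal/mol, becomes -26.6 kcal/mol with zero-point energy: the correction amounts to +4.3 kcal/mol. Joining two molecules into one turns part of their free motion into vibrations; each vibration holds zero-point energy even at absolute zero, and the product side carries more of that energy. For the 22,029 computed steps of whatever class in which two molecules become one, the largest with 28 non-hydrogen atoms, +4.5 kcal/mol is the median correction, and from +3.4 kcal/mol to +5.6 kcal/mol lie four in five; for a similar step of a class not counted here: add 4.5 kcal/mol to its electronic reaction energy; margin 1.1 kcal/mol. That margin comes from the classes counted, most of them cycloadditions, and holds less often outside them. In this one class 63 steps are counted: median correction +3.7 kcal/mol, four fifths of them between +3.1 kcal/mol and +4.6 kcal/mol; this step lies inside that range. The finer rule puts the reaction energy with zero-point energy of a further step of the class at its electronic reaction energy plus 3.7 kcal/mol, margin 0.9 kcal/mol, as far as that range reaches from the median; neither margin says how accurate a reaction energy is at this level: each measures the spread of the correction. The coarser rule, worked on this step, gives -26.4 kcal/mol where the calculation has -26.6 kcal/mol: 0.2 kcal/mol apart, inside the coarser rule's margin of 1.1 kcal/mol. By the class's median, -30.9 kcal/mol plus 3.7 kcal/mol, the estimate for this step is -27.2 kcal/mol: a gap of 0.6 kcal/mol to the computed -26.6 kcal/mol, inside the class's margin of 0.9 kcal/mol; on this step the rule by the count of molecules is the closer of the two.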